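How close do the two reacting carbons stand at the transition state of this step, and what does reaching it cost? The step as drawn is `Cn1cc(NC(=O)[C:8](Br)=[CH2:6])cc1C(=O)Nc1ccccc1.F[C:9](F)F>>Cn1cc(NC(=O)[C:8](Br)[CH2:6][C:9](F)(F)F)cc1C(=O)Nc1ccccc1`. In kind, the step is an addition of a carbon radical to the methylene end of an alkene that bears a carbonyl group. In the substrate, C6 is the methylene carbon, double-bonded to C8. C8 bears bromine and the amide carbonyl group. The amide nitrogen is joined to a five-membered ring with a methyl group on its ring nitrogen, and a second amide group on that ring carries a phenyl group. C9 is the carbon of the trifluoromethyl radical, with three fluorines. As drawn, C6-C9 forms and C6-C8 drops to a single bond. No drawn bond breaks. In the product, C8 bears the unpaired electron, next to bromine and the carbonyl group. What separation do C6 and C9 keep at the saddle point, and what length has C6-C8 there? The saddle point shows a C6-C9 distance of 2.54 Å at the transition state and a C6-C8 distance of 1.33 Å. The reacting alkene has a C6-C8 distance of 1.32 Å at the reactant end of the path. The new bond and its neighbour show a C6-C9 distance of 1.52 Å at the product end of the path and a C6-C8 distance of 1.48 Å. What then is the height of the barrier, and where does the step finish? For the energies, the zero is the separated molecules, the scale gas-phase free energy (Grimme, 1 atm), save where noted. We ran OrbMol v2, a neural network potential that follows ωB97M-V/def2-TZVPD; only one starting conformer was followed; for this class the separated reactants are raised by four tenths of a kcal/mol to match DFT. The calculation gives an 11.2 kcal/mol barrier for this addition. The overall balance is a reaction energy of -30.3 kcal/mol, between the separate, relaxed molecules of the two sides.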